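Two bonds to track in `Clc1ccc(-c2ccc[c:4]([N+:9]#[C-:2])c2)cc1>>Clc1ccc(-c2ccc[c:4]([C:2]#[N:9])c2)cc1`: C4-C2 and C4-N9.

The step drawn here, read from left to right, is a rearrangement of an isocyanide to a nitrile.

Note to self: C4-C2 is the new bond, and C4-N9 is the one that is gone on the product side. One bond made, one broken, and both sides hold the same atoms: one molecule on the left, one on the right.

The left-hand molecule, `[C-:2]#[N+:9][c:4]1cccc(-c2ccc(Cl)cc2)c1`, is a biphenyl: two benzene rings joined by a single carbon-carbon bond. One ring carries a chlorine para to that link. The other ring carries the isocyano group meta to the link, and the ring carbon bearing that group is C4. Reading outward from C4, the group runs nitrogen N9, then terminal carbon C2. As drawn, N9 has a formal plus charge and four bonds, while C2 has a formal minus charge and three bonds.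

The right-hand molecule, `[N:9]#[C:2][c:4]1cccc(-c2ccc(Cl)cc2)c1`, is the nitrile. Its cyano group runs the other way round on C4: carbon C2 on the ring, N9 at the end. Bond counts as drawn: four at C2, three at N9. This side shows no formal charge anywhere, so the plus on N9 and the minus on C2 are both gone.

Each reaction energy is the difference between the reactant and the product, each at its lowest located minimum: what the product side has, less what the reactant side has; throughout this class one molecule becomes another; geometries, harmonic frequencies and energies are all computed at B3LYP-D3(BJ)/def2-SVP in the gas phase; free energies are for ideal gases at 298.15 K, each species at 1 atm.

In electronic energy the reaction energy is -19.2 kcal/mol, in free energy -18.8 kcal/mol: this step's correction comes to +0.4 kcal/mol.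

+0.1 kcal/mol is the entropy term by itself: with the count of molecules unchanged, translation carries over and rotation nearly so; the rest of the correction, +0.3 kcal/mol, is zero-point energy and thermal enthalpy.

Over 14,077 computed steps of every class in which one molecule becomes another (up to 26 non-hydrogen atoms), around a median of 0.0 kcal/mol, four in five of the corrections lie from -1.7 kcal/mol to +2.8 kcal/mol; without a class to go by, the estimate is the electronic reaction energy itself, give or take 2.8 kcal/mol.

Set apart as this class, 192 counted steps show a median correction of +0.4 kcal/mol, with +0.1 kcal/mol to +0.5 kcal/mol for four in five; this step lies inside that range.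

The finer rule puts the reaction energy in free energy of a further step of the class at its electronic reaction energy plus 0.4 kcal/mol, margin 0.3 kcal/mol (how far that range reaches from its median); what the margin covers is the correction's spread, not the error of a reaction energy.

This step by the coarser rule: -19.2 kcal/mol unchanged, against -18.8 kcal/mol from the calculation, a gap of 0.4 kcal/mol, inside that rule's margin of 2.8 kcal/mol.

The class's rule on this step: -19.2 kcal/mol plus 0.4 kcal/mol gives -18.8 kcal/mol, which is the computed value to the tenth; the nearer estimate is the class's.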